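At the saddle point of `CS(=O)(=O)[C:7]([CH:1]=[CH2:5])=[CH2:8].Clc1ccccc1[CH:9]=[O:2]>>CS(=O)(=O)[C:7]1=[CH:1][CH2:5][O:2][C@@H:9](c2ccccc2Cl)[CH2:8]1`, the reacting atoms form an endo ring of six atoms, running C8, C7, C1, C5, O2 and C9. The step drawn here, read from left to right, is a hetero-Diels-Alder reaction of a diene with a heterodienophile. In the diene `[CH2:5]=[CH:1][C:7](=[CH2:8])S(C)(=O)=O`, C7 bears the sulfonyl group and the methylene end C8, and C1 links C7 to the other methylene end, C5. In the aldehyde `[O:2]=[CH:9]c1ccccc1Cl`, C9 carries the chlorophenyl ring and is double-bonded to O2. Two bonds form, C8-C9 and C5-O2. C7-C1 rises to a double bond, while C8-C7, C1-C5 and C9-O2 each drop to a single bond.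

The saddle point and the minima on both sides were optimised at B3LYP-D3(BJ)/def2-SVP in the gas phase, and every other level here is a single point on those geometries. How high is the barrier of this step at each level? How far does each level shift it from the value at the geometry's own level? And what reaction energy does each level assign to the step? Energies are given in electronic energy at B3LYP-D3(BJ)/def2-SVP in the gas phase and a barrier is counted from the separated molecules, unless something else is named.

The shifts come first, beginning with the two levels that keep the functional of the optimisation and change its basis set. For the first of these, in electronic energy in the gas phase, the change from B3LYP-D3(BJ)/def2-SVP to B3LYP-D3(BJ)/6-31G(d)//B3LYP-D3(BJ)/def2-SVP raises the barrier, counted from the separated molecules, by 1.1 kcal/mol. For the second, in electronic energy in the gas phase, the change from B3LYP-D3(BJ)/def2-SVP to B3LYP-D3(BJ)/def2-TZVP//B3LYP-D3(BJ)/def2-SVP raises the barrier, counted from the separated molecules, by 5.4 kcal/mol. Three levels with other functionals remain. For the next one, in electronic energy in the gas phase, the change from B3LYP-D3(BJ)/def2-SVP to PBE0-D3(BJ)/def2-SVP//B3LYP-D3(BJ)/def2-SVP lowers the barrier, counted from the separated molecules, by 1.4 kcal/mol. The one after it brings another shift: in electronic energy in the gas phase, the change from B3LYP-D3(BJ)/def2-SVP to ωB97M-V/def2-TZVP//B3LYP-D3(BJ)/def2-SVP raises the barrier, counted from the separated molecules, by 7.3 kcal/mol. For the final level, in electronic energy in the gas phase, the change from B3LYP-D3(BJ)/def2-SVP to ωB97X-D/def2-TZVP//B3LYP-D3(BJ)/def2-SVP raises the barrier, counted from the separated molecules, by 10.1 kcal/mol.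

Now the barriers themselves, in the same order of levels. The reference for every shift is a 13.3 kcal/mol barrier in electronic energy above the separated molecules at B3LYP-D3(BJ)/def2-SVP in the gas phase. The first single point gives the step a 14.4 kcal/mol barrier in electronic energy above the separated molecules at B3LYP-D3(BJ)/6-31G(d)//B3LYP-D3(BJ)/def2-SVP in the gas phase. The next one gives an 18.7 kcal/mol barrier in electronic energy above the separated molecules at B3LYP-D3(BJ)/def2-TZVP//B3LYP-D3(BJ)/def2-SVP in the gas phase. The third gives an 11.9 kcal/mol barrier in electronic energy above the separated molecules at PBE0-D3(BJ)/def2-SVP//B3LYP-D3(BJ)/def2-SVP in the gas phase. Then comes a 20.6 kcal/mol barrier in electronic energy above the separated molecules at ωB97M-V/def2-TZVP//B3LYP-D3(BJ)/def2-SVP in the gas phase. The final entry is a 23.4 kcal/mol barrier in electronic energy above the separated molecules at ωB97X-D/def2-TZVP//B3LYP-D3(BJ)/def2-SVP in the gas phase.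

The two ends of the step remain, the separate aldehyde and diene on one side and the ring product `CS(=O)(=O)C1=CCO[C@@H](c2ccccc2Cl)C1` on the other. The geometry's own level assigns the step a -28.1 kcal/mol reaction energy in electronic energy between the separate, relaxed molecules of the two sides at B3LYP-D3(BJ)/def2-SVP in the gas phase. The first single point gives a -27.7 kcal/mol reaction energy in electronic energy between the separate, relaxed molecules of the two sides at B3LYP-D3(BJ)/6-31G(d)//B3LYP-D3(BJ)/def2-SVP in the gas phase. The next gives a -22.2 kcal/mol reaction energy in electronic energy between the separate, relaxed molecules of the two sides at B3LYP-D3(BJ)/def2-TZVP//B3LYP-D3(BJ)/def2-SVP in the gas phase. The third gives a -37.3 kcal/mol reaction energy in electronic energy between the separate, relaxed molecules of the two sides at PBE0-D3(BJ)/def2-SVP//B3LYP-D3(BJ)/def2-SVP in the gas phase. Then comes a -30.3 kcal/mol reaction energy in electronic energy between the separate, relaxed molecules of the two sides at ωB97M-V/def2-TZVP//B3LYP-D3(BJ)/def2-SVP in the gas phase. The final entry is a -28.8 kcal/mol reaction energy in electronic energy between the separate, relaxed molecules of the two sides at ωB97X-D/def2-TZVP//B3LYP-D3(BJ)/def2-SVP in the gas phase.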